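The reaction as drawn is `C#CCO[C@](C)(CCC=C(C)C)[CH:2]=[CH2:4].Fc1ccc([C:5]#[N+:3][O-:9])cc1>>C#CCO[C@](C)(CCC=C(C)C)[C@@H:2]1[CH2:4][C:5](c2ccc(F)cc2)=[N:3][O:9]1`. In the substrate, the alkene carbon C2 carries one hydrogen and is bonded to a fully substituted carbon. That carbon bears a methyl group, a chain with a trisubstituted alkene, and an ether oxygen with a propargyl group. C4 is the methylene end of the same alkene. In the fluorophenyl nitrile oxide, C5 carries a para-fluorophenyl ring and is triple-bonded to N3, which in turn is bonded to O9.

The drawing shows a cycloaddition of a nitrile oxide to a terminal alkene.

C4-C5 forms, and this new bond joins the methylene end of the alkene to the carbon of the nitrile oxide. C2-O9 forms as well, joining the substituted end of the alkene to the oxygen. C2-C4 drops to a single bond, and C5-N3 drops to a double bond. The product holds a new five-membered ring. In that ring, C2 is a stereocentre, with the fully substituted carbon as its neighbour outside the ring, and C5 bears the fluorophenyl ring. The triple bond of the propargyl group and the trisubstituted alkene stand unchanged on both sides of the drawing.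

Charges and Wiberg bond orders were taken from GFN2-xTB. Several questions are open. How long are C4-C5 and C2-O9 in the transition state, set beside the same bonds in the product? What bond orders do they carry there, and what has become of the bonds of the reactants? Which partner gives up charge? How large is the barrier, and what is the reaction energy? A neural network potential named OrbMol v2 gave both geometries and energies. The potential stands in for ωB97M-V/def2-TZVPD. A small network taught on like steps at the potential's target DFT level corrected geometries and energies alike.

The saddle point shows a C4-C5 separation of 2.16 Å and C2-O9 at 2.33 Å at the transition state. Its computed structure has C4-C5 with a bond order of 0.26 and C2-O9 with a bond order of 0.17. Among the bonds present in the reactants, the calculation yields C2-C4 with a bond order of 1.70, C5-N3 with a bond order of 2.06 and N3-O9 with a bond order of 1.38. For comparison, the new bonds appear as C4-C5 measuring 1.50 Å at the path's end and C2-O9 measuring 1.45 Å in the path's last minimum.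

On the question of charge, the substrate has given up electron density at the saddle point, and the fluorophenyl nitrile oxide has taken up electron density at the transition state.

The energies remain. Barriers count from the isolated molecules, as gas-phase electronic energy. For this step the calculation arrives at a barrier of 13.0 kcal/mol. The step closes with an energy change of -50.5 kcal/mol between the isolated, relaxed molecules of the two sides. The barrier is that of a single initial conformer.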